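`CC(C)[C:3]#[N+:4][O-:7].COC[C:8]#[CH:9]>>COC[c:8]1[c:3](C(C)C)[n:4][o:7][cH:9]1`

`CC(C)[C:3]#[N+:4][O-:7].CO[C:8]#[CH:9]>>CO[c:8]1[c:3](C(C)C)[n:4][o:7][cH:9]1`

Read from left to right, both reactions drawn here are of one class: each is a 1,3-dipolar cycloaddition of a nitrile oxide to an alkyne.

The single change between the two structures is the group on C8, a reacting atom of the alkyne that gains a bond: the methoxymethyl member carries a methoxymethyl group there, the methoxy member a methoxy group. In the methoxymethyl member a methylene carbon links C8 to the ether oxygen; in the methoxy member that oxygen is bonded directly to C8. Each alkyne is terminal, with C9 bearing a hydrogen atom and triply bonded to C8. The other partner is the same in both members, an isopropyl nitrile oxide: C3 bears the isopropyl group and is triply bonded to N4, which carries the formal positive charge, while O7, bonded to N4, carries the formal negative charge. In both members two bonds form, C3-C8 and O7-C9, and no bond breaks; C3-N4 and C8-C9 persist as ring bonds of the product. Each product is an isoxazole, a five-membered ring of O7, N4, C3, C8 and C9, with the isopropyl group on C3, a hydrogen atom on C9 and the member's own group on C8.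

A gap is called only where it is larger than 1.0 kcal/mol; the geometries come from B3LYP-D3(BJ)/def2-SVP for both kinds of energy, the harmonic frequencies from the same level; either member's barrier starts from the separated molecules; the numbers compared are barriers at B3LYP-D3(BJ)/def2-SVP in the gas phase; for the free energies every molecule counts as an ideal gas at 1 atm and 298.15 K; from two separated molecules a barrier in free energy also counts the free motion that is lost when the two move as one at the saddle point, which the electronic energy leaves out. In electronic energy, the methoxymethyl member has a barrier of 7.9 kcal/mol and the methoxy member one of 9.8 kcal/mol; between the two lies a gap of 1.9 kcal/mol, the methoxymethyl member being the lower. In free energy the barrier is 21.5 kcal/mol for the methoxymethyl member and 22.8 kcal/mol for the methoxy member; the gap is 1.3 kcal/mol, and the lower barrier is the methoxymethyl member's. The methoxymethyl member's barrier moves by +13.6 kcal/mol from electronic energy to free energy, the methoxy member's by +13.0 kcal/mol; the gap between the two, counted as the methoxy member's barrier less the methoxymethyl member's, changes from +1.9 kcal/mol to +1.3 kcal/mol, by 0.6 kcal/mol. With 182 pairs of 139 reactions of this class counted, barriers move by 12.2 kcal/mol in the median, gaps by 0.6 kcal/mol, each taken without its sign; in eight of ten pairs the gap moves by 1.2 kcal/mol at most; where the gap is called in electronic energy, in 99 pairs, the order holds in free energy in 81, turns in 1 and is too close to call in 17; this pair is one of those counted. Turning to a further pair of the class, the gap in free energy is estimated as the gap in electronic energy, plus or minus 1.2 kcal/mol in eight cases of ten; a barrier by itself moves by 12.2 kcal/mol in the median, at least twice as far as a gap (0.6 kcal/mol); these numbers leave aside how near the harmonic treatment comes to the truth. With 0.6 kcal/mol, the move of this pair's gap lies within the allowance of 1.2 kcal/mol; the order of the two holds, with the methoxymethyl member the lower in electronic energy as in free energy.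

How often such an estimate holds was counted on some computed cases of the class; for further cases it may hold less often.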